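I write the step down: `CC(C)(c1cccc(Cl)c1)[CH:1]=[O+:5][BH3-:4]>>CC(C)(c1cccc(Cl)c1)[CH2:1][O:5][BH2:4]`. H4-C1 forms. B4-H4 breaks. That is one bond made and one bond broken. C1-O5 drops to a single bond. On the left, C1 carries one hydrogen and is double-bonded to O5. O5 carries a formal plus charge and B4 a formal minus charge. B4 holds three hydrogens, and H4 is one of them. On the right, C1 holds two hydrogens, the former H4 among them. B4 keeps two hydrogens. Both formal charges are gone. The rest stays as it is: the carbon next to C1 bears two methyl groups and a chlorophenyl ring, and the drawing leaves all of that untouched.

The step drawn here, read from left to right, is a hydride shift from boron to carbon in the Lewis adduct of a borane and a carbonyl compound.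

Now I ask what I actually want to know. How high is the saddle point between these two structures? Is that a single number, or does it move when I change the method on fixed geometries? And where does the step end up?

I fix my terms before any number: unless something else is named, an energy here is an electronic energy at ωB97M-V/def2-TZVP on geometries from B3LYP-D3(BJ)/def2-SVP in the gas phase, and a barrier is counted from the reactant at its lowest located minimum. The calculation puts the saddle point at a barrier of 13.5 kcal/mol in electronic energy above the reactant at its lowest located minimum at ωB97M-V/def2-TZVP//B3LYP-D3(BJ)/def2-SVP in the gas phase.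

Now I hold the geometries still and change only the method. With the saddle point and the minima on both sides kept as optimised at B3LYP-D3(BJ)/def2-SVP, the barrier in electronic energy above the reactant at its lowest located minimum in the gas phase comes to 15.1 kcal/mol at B3LYP-D3(BJ)/def2-SVP, 15.4 kcal/mol at B3LYP/6-31G(d), 13.9 kcal/mol at PBE0-D3(BJ)/def2-SVP, 13.5 kcal/mol at ωB97X-D/6-311+G(d,p) and 13.5 kcal/mol at ωB97M-V/def2-TZVP. Next I compare each method with the one that built the geometries. In electronic energy in the gas phase, the change from B3LYP-D3(BJ)/def2-SVP to B3LYP/6-31G(d)//B3LYP-D3(BJ)/def2-SVP moves the barrier, counted from the reactant at its lowest located minimum, by 0.3 kcal/mol, which counts as about the same. Another method comes next: in electronic energy in the gas phase, the change from B3LYP-D3(BJ)/def2-SVP to PBE0-D3(BJ)/def2-SVP//B3LYP-D3(BJ)/def2-SVP lowers the barrier, counted from the reactant at its lowest located minimum, by 1.2 kcal/mol. One more comparison remains: in electronic energy in the gas phase, the change from B3LYP-D3(BJ)/def2-SVP to ωB97X-D/6-311+G(d,p)//B3LYP-D3(BJ)/def2-SVP lowers the barrier, counted from the reactant at its lowest located minimum, by 1.6 kcal/mol.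

That leaves the end of the path. The calculation finds a reaction energy in electronic energy between the minima at the two ends of the path at B3LYP-D3(BJ)/def2-SVP in the gas phase that comes to -36.4 kcal/mol. The step ends with a reaction energy in electronic energy between the minima at the two ends of the path at ωB97M-V/def2-TZVP//B3LYP-D3(BJ)/def2-SVP in the gas phase that comes to -37.1 kcal/mol.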